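Notes to self on a methyl shift that splits a small amino alcohol. What the forecaster could see: the drawn structures, the list of changing bonds, and what was being asked. What it could not see: any number from the calculation.

The structures themselves are quick to read. The reactant is `[OH:9][CH2:8][NH:6][CH3:7]`, a chain in which N6 carries the methyl carbon C7 and the methylene carbon C8, and C8 carries the hydroxyl oxygen O9. The products are `[NH:6]=[CH2:8]` and `[OH:9][CH3:7]`. Setting the two sides next to each other, C7-O9 forms, C7-N6 breaks and C8-O9 breaks, and C8-N6 rises to a double bond. The four reacting atoms N6, C8, O9 and C7 make a ring of four at the transition state.

Now the forecast. The forecaster pictured the methyl group at the saddle point as partly bonded to both N6 and O9. It reasoned that this would look like a backside displacement at a saturated carbon, but that the four-membered ring should force angles at the methyl carbon away from linear. The forecaster judged that neither heteroatom would be a good partner for handing over a neutral methyl group, and that the emerging fragments should offer no strong stabilisation of charge. The forecaster concluded that the barrier should be a costly one and put a figure on it. For the geometry, the forecaster expected the two partial bonds to C7 to be balanced and guessed the same length for both. The forecaster thought that the bonds made and broken would be of like strength, and that the transition state should therefore be central.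

The energies are electronic energies at B3LYP-D3/TZVP in the gas phase, each side as the set optimised it, each molecule on its own: the energies and the saddle point come from the RGD1 data set, which assigned the saddle point to this reaction with a trained classifier and reports no path followed from it at a DFT level. Ours are the bond orders (Wiberg, IAO basis) and the IAO charges, at B3LYP-D3(BJ)/def2-SVP on the set's geometries.

Geometry of the ring next. For the three bonds that form or break, the calculation gives 1.98 Å for C7-O9 and 2.32 Å for C7-N6 and 1.58 Å for C8-O9 at the transition state. In bond orders the methyl carbon shows a bond order of 0.44 for C7-O9 and a bond order of 0.45 for C7-N6. The other side of the ring has a bond order of 0.70 for C8-O9 and a bond order of 1.30 for C8-N6. On the two breaking bonds: the bond order of C8-O9 at the transition state, 0.70, is larger than that of C7-N6, 0.45. As shares of the whole change: C7-N6 stands at 56% of its change in bond order at the transition state, and C8-O9 stands at 29% of its change in bond order. For the forming bond, C7-O9 stands at 44% of its change in bond order. Over the set, the three forming and breaking bonds have made 43% of their change in bond order on average, and the calculation gives a synchronicity of 0.84 at the transition state.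

A look at the charges, for my own picture of the migrating group: the calculation puts -0.23 e on C7 at the transition state and -0.58 e on N6. The remaining ring atoms carry 0.04 e on C8 and -0.47 e on O9.

Then the energies. The calculation gives a 90.3 kcal/mol barrier above the reactant. The two sides differ by a 20.7 kcal/mol reaction energy. For the way back there is a 69.6 kcal/mol reverse barrier above the separate products.

Item by item, for calibration. On the forming bond to the methyl carbon: the blind forecast of 2.05 Å for C7-O9 at the transition state is 0.07 Å longer than the calculated value and counts as a hit. On the breaking bond to the methyl carbon: the forecast of 2.05 Å for C7-N6 is 0.27 Å shorter than the calculated value. On the position of the saddle point: the blind forecast that the transition state would be central holds: the saddle point is central. On the height: the blind forecast of 65.0 kcal/mol for the barrier lies 25.3 kcal/mol under the calculated value.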